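On the board we have `COC(=O)[c:1]1o[cH:4][cH:9][cH:3]1.FC(F)[CH:8]=[O:6]>>COC(=O)[C@:1]12O[C@H:4]([CH:9]=[CH:3]1)[C@@H:8](C(F)F)[O:6]2`. C1 of the five-membered ring carries the ester group and stands next to the ring oxygen. C4, on the other side of that oxygen, carries a hydrogen. In the partner, C8 carries a hydrogen and the difluoromethyl group and is double-bonded to O6.

As drawn, from left to right, this step is a hetero-Diels-Alder reaction of a diene with a heterodienophile.

Two new bonds have to appear. C4-C8 forms. C1-O6 forms. C8-O6 drops to a single bond. In the ring, C4-C9 drops to a single bond, C3-C1 drops to a single bond, and C9-C3 rises to a double bond. At the transition state the reacting atoms form a ring of six atoms, and with the difluoromethyl group as the reference group the arrangement is exo.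

Now we come to the height of this one saddle point. What number do we call its barrier? How far does that number move with the kind of energy, with the level and with the medium?

We need a convention before we can write anything down. The setting, unless another is named: electronic energy, ωB97M-V/def2-TZVP//B3LYP-D3(BJ)/def2-SVP, the gas phase, with a barrier measured from the separated molecules. In that setting the saddle point stands at a barrier of 20.2 kcal/mol at ωB97M-V/def2-TZVP//B3LYP-D3(BJ)/def2-SVP in the gas phase, in electronic energy, above the separated molecules.

Let us keep the structures and change the kind of energy, one term at a time. With zero-point energy in the count, we write down a barrier of 21.8 kcal/mol at ωB97M-V/def2-TZVP//B3LYP-D3(BJ)/def2-SVP in the gas phase, in electronic energy with zero-point energy, above the separated molecules. The next column on the board is enthalpy, with a barrier of 20.9 kcal/mol at ωB97M-V/def2-TZVP//B3LYP-D3(BJ)/def2-SVP in the gas phase, in enthalpy, above the separated molecules. Free energy in the harmonic treatment comes to a barrier of 35.5 kcal/mol at ωB97M-V/def2-TZVP//B3LYP-D3(BJ)/def2-SVP in the gas phase, in free energy (harmonic, 1 atm), above the separated molecules. Changing the standard state gives a barrier of 33.6 kcal/mol at ωB97M-V/def2-TZVP//B3LYP-D3(BJ)/def2-SVP in the gas phase, in free energy (harmonic, 1 M), above the separated molecules.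

There is one more treatment to try. The method after Grimme places the entropy of each vibration between that of a harmonic oscillator and that of a free rotor, closer to the rotor the softer the vibration, while zero-point energy and enthalpy stay harmonic. Treating the low modes this way, we arrive at a barrier of 36.0 kcal/mol at ωB97M-V/def2-TZVP//B3LYP-D3(BJ)/def2-SVP in the gas phase, in free energy (low modes after Grimme, 1 atm), above the separated molecules. The other standard state then gives a barrier of 34.2 kcal/mol at ωB97M-V/def2-TZVP//B3LYP-D3(BJ)/def2-SVP in the gas phase, in free energy (low modes after Grimme, 1 M), above the separated molecules.

Next we hold the geometries still and change the level. Across the functionals, one set of structures, the saddle point and the minima on both sides as optimised at B3LYP-D3(BJ)/def2-SVP, gives a barrier in electronic energy above the separated molecules in the gas phase of 18.5 kcal/mol at B3LYP-D3(BJ)/def2-SVP, 20.0 kcal/mol at M06-2X/6-311+G(d,p), 14.7 kcal/mol at PBE0-D3(BJ)/def2-SVP, 21.7 kcal/mol at ωB97X-D/6-311+G(d,p) and 20.2 kcal/mol at ωB97M-V/def2-TZVP. We can also take each one against the level of the geometry itself. Set against B3LYP-D3(BJ)/def2-SVP, M06-2X/6-311+G(d,p)//B3LYP-D3(BJ)/def2-SVP raises the barrier, counted from the separated molecules, by 1.5 kcal/mol; both barriers are in electronic energy in the gas phase. Next on our list, set against B3LYP-D3(BJ)/def2-SVP, PBE0-D3(BJ)/def2-SVP//B3LYP-D3(BJ)/def2-SVP lowers the barrier, counted from the separated molecules, by 3.8 kcal/mol; both barriers are in electronic energy in the gas phase. Then, set against B3LYP-D3(BJ)/def2-SVP, ωB97X-D/6-311+G(d,p)//B3LYP-D3(BJ)/def2-SVP raises the barrier, counted from the separated molecules, by 3.2 kcal/mol; both barriers are in electronic energy in the gas phase.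

The medium is the last thing we change, with two continuum models for each of two solvents. Going from the gas phase to a conductor-like polarizable continuum model of acetonitrile at B3LYP-D3(BJ)/def2-SVP, in electronic energy, moves the barrier, counted from the separated molecules, by 0.0 kcal/mol: the two values count as about the same. With the second model, going from the gas phase to the SMD (solvation model based on density) continuum model of acetonitrile at B3LYP-D3(BJ)/def2-SVP, in electronic energy, moves the barrier, counted from the separated molecules, by 0.6 kcal/mol: the two values count as about the same. For the other solvent, going from the gas phase to a conductor-like polarizable continuum model of toluene at B3LYP-D3(BJ)/def2-SVP, in electronic energy, moves the barrier, counted from the separated molecules, by 0.1 kcal/mol: the two values count as about the same. Its second model completes the set: going from the gas phase to the SMD (solvation model based on density) continuum model of toluene at B3LYP-D3(BJ)/def2-SVP, in electronic energy, moves the barrier, counted from the separated molecules, by 0.1 kcal/mol: the two values count as about the same.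

Where does the step lead? The path shows a 13.4 kcal/mol reaction energy at B3LYP-D3(BJ)/def2-SVP in the gas phase, in electronic energy, between the minima at the two ends of the path. The step closes with a 4.9 kcal/mol reaction energy at ωB97M-V/def2-TZVP//B3LYP-D3(BJ)/def2-SVP in the gas phase, in electronic energy, between the minima at the two ends of the path.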